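If `C[C:5](O)=[O:1]` and `C[C:9](C)=[CH2:8]` add to each other across their double bonds, which bonds change, and what do the saddle points look like?

That is a good question to take slowly, and we can begin with what the two channels share. They have the same reactants, and the same two double bonds are involved: C5-O1, the carbon-oxygen double bond of the acid, and C9-C8, the carbon-carbon double bond of its partner. C8 is the methylene end of that partner, and C9 carries two methyl groups. On both channels C5-O1 drops to a single bond and C9-C8 drops to a single bond. On both, two new bonds form, and the product is one molecule with a four-membered ring. At each saddle point the reacting atoms form a ring of four atoms. No bond to the hydroxyl group changes on either channel.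

The channels differ in the pairing of the atoms. Channel 2 is drawn as `C[C:5](O)=[O:1].C[C:9](C)=[CH2:8]>>C[C:5]1(O)[O:1][C:9](C)(C)[CH2:8]1`. Here C5-C8 forms and O1-C9 forms, giving `C[C:9]1(C)[CH2:8][C:5](C)(O)[O:1]1`, where the ring oxygen O1 is bonded to the carbon with the two methyl groups. Channel 1 is drawn as `C[C:5](O)=[O:1].C[C:9](C)=[CH2:8]>>C[C@@:5]1(O)[O:1][CH2:8][C:9]1(C)C`. Here C5-C9 forms and O1-C8 forms, giving `C[C:9]1(C)[CH2:8][O:1][C@@:5]1(C)O`, where O1 is bonded to the methylene carbon and C5 is bonded to C9.

Now the fork gives us questions to work through. How long are the new bonds at each saddle point? How high is each barrier? And in what respects do the two transition states differ?

Let us look at channel 2 to begin with. Its saddle point shows C5-C8 at 1.89 Å and O1-C9 at 2.10 Å at the transition state of channel 2. For the next step we need a measure of bonding. The bond orders are of Wiberg's kind, in the IAO basis, at B3LYP-D3(BJ)/def2-SVP on the data set's geometries. How far have the two forming bonds of channel 2 come in those terms? The two forming bonds have made 40% of their change in bond order on average at the transition state of channel 2.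

Now for channel 1, with its own pair of new bonds. Its saddle point has C5-C9 at 2.00 Å and O1-C8 at 2.00 Å at the transition state of channel 1. And in terms of bond order? The two forming bonds have made 41% of their change in bond order on average.

Next we can put both saddle points on one energy scale. The energies are the RGD1 data set's own, at B3LYP-D3/TZVP; the set assigned each saddle point to its reaction with a trained classifier and reports no path followed from any of them at a DFT level; bond orders and charges are ours, at B3LYP-D3(BJ)/def2-SVP on the data set's geometries. What follows is electronic energy at B3LYP-D3/TZVP in the gas phase wherever nothing else is named, with each barrier counted from the separate reactants, each as the data set optimised it on its own. How high, then, is each barrier? In the calculation, from channel 1 to channel 2 the barrier in electronic energy at B3LYP-D3/TZVP in the gas phase (above the separate reactants, each as the data set optimised it on its own) goes down by 10.9 kcal/mol, from 59.7 kcal/mol to 48.8 kcal/mol. No winner is named among these channels: the data set holds further channels from this reactant that are not told here.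

The two products can be set side by side too: the reaction energy in electronic energy at B3LYP-D3/TZVP in the gas phase (between the molecules of the two sides, each as the data set optimised it on its own) on channel 1, 10.9 kcal/mol, is higher than that on channel 2, 4.5 kcal/mol.

That leaves the transition states, and we can take them one question at a time. Do the forming bonds differ in their mean progress? The mean share of their change in bond order that the two forming bonds have made at the transition state of channel 1, 41%, and that at the transition state of channel 2, 40%, are about the same. How evenly do the two forming bonds share their change at each saddle point? The synchronicity at the transition state of channel 1, 0.91, is larger than that at the transition state of channel 2, 0.65. What can be said of the two new bonds within channel 2? The computed picture is plain on this: at the transition state of channel 2, C5-C8 is further along than O1-C9. Finally, where does each saddle point stand? The transition state of channel 2 is early, and the transition state of channel 1 is central.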